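`CC(C)(C)Oc1cc[c:8](-[c:2]2[n:1][o:9][c:6](=O)[o:4]2)o1`

Both reactants carry the same five-membered ring of C2, N1, O9, C6 and O4, with a carbonyl group on C6, and both join that ring through C2 to C8 of a furan. The tert-butoxy member is `CC(C)(C)Oc1cc[c:8](-[c:2]2[n:1][o:9][c:6](=O)[o:4]2)o1` and the 3-furyl member is `O=[c:6]1[o:9][n:1][c:2](-[c:8]2ccc(-c3ccoc3)o2)[o:4]1`. The one change lies on the furan carbon at the far side of the furan oxygen from C8: a tert-butoxy group there in one member, a 3-furyl group in the other. That carbon neither gains nor loses a bond, and neither of its ring neighbours does. Drawn for the tert-butoxy member, the reaction is `CC(C)(C)Oc1cc[c:8](-[c:2]2[n:1][o:9][c:6](=O)[o:4]2)o1>>CC(C)(C)Oc1cc[c:8]([N:1]=[C:2]=[O:4])o1.O=[C:6]=[O:9]`. C8-N1 forms, while C8-C2, N1-O9 and C6-O4 break.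

The forecaster pictured C8 bridging C2 and N1 as N1 parted from O9, with electron demand gathering on the migrating furan. The forecaster argued that density pushed toward C8 would stabilize this bridged arrangement. It reasoned that the oxygen of the tert-butoxy group would feed strongly through the furan into C8, and it judged the 3-furyl group a much weaker donor. The forecaster expected the tert-butoxy member to reach the transition state at the lower energy, and it thought that the distance between the group and C8 would dilute the effect.

Unless something else is named, an energy here is an electronic energy at ωB97M-V/def2-TZVP on geometries from B3LYP-D3(BJ)/def2-SVP in the gas phase and a barrier is counted from the reactant at its lowest located minimum. On the two barriers, the blind forecast that the tert-butoxy member would have the lower barrier holds: the barrier in electronic energy above the reactant at its lowest located minimum at ωB97M-V/def2-TZVP//B3LYP-D3(BJ)/def2-SVP in the gas phase for the 3-furyl member, 43.4 kcal/mol, is higher than that for the tert-butoxy member, 42.1 kcal/mol. The blind forecast of 2.5 kcal/mol for the gap by which the tert-butoxy member would lie below the other, both barriers taken in electronic energy above the reactant at its lowest located minimum at ωB97M-V/def2-TZVP//B3LYP-D3(BJ)/def2-SVP in the gas phase, came out 1.2 kcal/mol too large, which counts as a hit. Set member against member, the barrier in electronic energy above the reactant at its lowest located minimum at ωB97M-V/def2-TZVP//B3LYP-D3(BJ)/def2-SVP in the gas phase of the tert-butoxy member lies 1.3 kcal/mol below that of the 3-furyl member. For comparison, the barrier in electronic energy above the reactant at its lowest located minimum at B3LYP-D3(BJ)/def2-SVP in the gas phase for the 3-furyl member, 39.3 kcal/mol, is higher than that for the tert-butoxy member, 37.8 kcal/mol.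

Now the saddle points themselves. By bond order is meant the Wiberg bond order in the IAO basis, at B3LYP-D3(BJ)/def2-SVP. The transition state is central in both members. The furan carrying the change meets the reacting ring at C8, and the questions begin with C8-N1 and C8-C2. The two members are about the same in the C8-N1 distance, the C8-C2 distance, the mean share of their change in bond order that the four forming and breaking bonds have made and the synchronicity, all at the transition state. The tert-butoxy member shows 2.05 Å for C8-N1 and 1.47 Å for C8-C2 and 1.99 Å for N1-O9 and 1.82 Å for C6-O4 at the transition state of the tert-butoxy member. The 3-furyl member shows 2.08 Å for C8-N1 and 1.49 Å for C8-C2 and 1.96 Å for N1-O9 and 1.95 Å for C6-O4 at the transition state of the 3-furyl member.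

Then come the ring bonds N1-O9 and C6-O4, each read within one member. At the transition state of the tert-butoxy member, C8-N1 is less advanced than N1-O9, and at the transition state of the tert-butoxy member, C6-O4 is further along than C8-N1. In the other member, at the transition state of the 3-furyl member, N1-O9 is further along than C8-N1, and at the transition state of the 3-furyl member, C6-O4 and N1-O9 are about equally far along. At the end of the step, the reaction energy in electronic energy between the separate, relaxed molecules of the two sides at ωB97M-V/def2-TZVP//B3LYP-D3(BJ)/def2-SVP in the gas phase for the tert-butoxy member, -38.2 kcal/mol, is higher than that for the 3-furyl member, -39.5 kcal/mol.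

One ring distance deserves a direct comparison, the bond between C6 and O4. C6-O4 at the transition state of the tert-butoxy member, 1.82 Å, is shorter than that bond at the transition state of the 3-furyl member, 1.95 Å. Does the C6-O4 distance at the transition state go along with the barrier in this pair? In this pair the lower barrier in electronic energy above the reactant at its lowest located minimum at ωB97M-V/def2-TZVP//B3LYP-D3(BJ)/def2-SVP in the gas phase goes with the shorter C6-O4 distance at the transition state.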